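`Fc1ccc([C:9]#[N+:2][O-:6])cc1.C[C:7]1=[CH:3]C1>>C[C@:7]12C[C@H:3]1[O:6][N:2]=[C:9]2c1ccc(F)cc1`.

`[CH:9]#[N+:2][O-:6].C[C:7]1=[CH:3]C1>>C[C@@:7]12C[C@@H:3]1[O:6][N:2]=[CH:9]2`.

The two reactions drawn here belong to one class: read from left to right, each is a 1,3-dipolar cycloaddition of a nitrile oxide to an alkene.

The alkene is the same in the 4-fluorophenyl member and the hydrogen member: a cyclopropene whose three-membered ring holds the double bond C7-C3, with a methyl group on C7, one hydrogen on C3 and a methylene carbon closing the ring. The nitrile oxide has the same three-atom chain in both: C9 is triply bonded to N2, N2 carries the formal positive charge, and O6, singly bonded to N2, carries the formal negative charge. Two bonds form, C9-C7 and O6-C3. C9-N2 drops to a double bond, C7-C3 drops to a single bond, and no bond breaks as drawn. The one group that is changed sits on C9, an atom that gains a bond: the 4-fluorophenyl member has a benzene ring there, with fluorine para to C9, and the hydrogen member has a hydrogen atom. Each product is a neutral bicycle. Its five-membered ring of C9, N2, O6, C3 and C7 holds C9-N2 as a double bond and shares C7-C3 with the three-membered ring. The methyl group remains on C7, and the changed group remains on C9.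

The level and the medium stay the same throughout: B3LYP-D3(BJ)/def2-SVP, in the gas phase; which barrier is the lower is said only for gaps over 1.0 kcal/mol; each structure is optimised at B3LYP-D3(BJ)/def2-SVP, and the harmonic frequencies are computed on it at the same level; either member's barrier starts from the separated molecules; a free energy here means 298.15 K and an ideal gas at 1 atm for every molecule; the free energy, unlike the electronic energy, counts that two separate molecules give up free motion to reach one saddle point. In electronic energy, the 4-fluorophenyl member has a barrier of 7.9 kcal/mol and the hydrogen member one of 9.4 kcal/mol; the 4-fluorophenyl member's is the lower by 1.5 kcal/mol. For the 4-fluorophenyl member the barrier in free energy is 20.7 kcal/mol, for the hydrogen member it is 21.4 kcal/mol: the two lie 0.7 kcal/mol apart, too close to call. Between electronic energy and free energy the two barriers move by +12.8 kcal/mol (the 4-fluorophenyl member) and +12.0 kcal/mol (the hydrogen member); the gap, the hydrogen member's barrier less the 4-fluorophenyl member's, goes from +1.5 kcal/mol to +0.7 kcal/mol: a move of 0.8 kcal/mol. Taking the counted pairs of the class together, 781 pairs of 884 reactions, the median size of a barrier's move is 13.0 kcal/mol, that of a gap's move 0.4 kcal/mol; 0.8 kcal/mol or less holds for eight of ten gaps; counted over the 445 pairs whose gap is called in electronic energy: the same order in free energy in 367, the other order in none, too close to call in 78; the count holds this pair too. If a further pair of this class is in question, the gap in free energy is usually found within 0.8 kcal/mol of the gap in electronic energy; the barriers themselves move at least twice as far: 13.0 kcal/mol in the median against 0.4 kcal/mol; how true the harmonic treatment is lies outside these numbers. Here the gap moves by 0.8 kcal/mol and so lies within the 0.8 kcal/mol that eight of ten keep; the 4-fluorophenyl member has the lower barrier in electronic energy; in free energy the two are too close to call.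

How often such an estimate holds was counted on some computed cases of the class; for further cases it may hold less often.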